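The bonds to make and break are read off `CC(=O)c1ccc([C:7]2=[CH:4][CH:5]=[CH:9][C@@H:6]2[SiH3:3])cc1>>CC(=O)c1ccc([C@@:7]2([SiH3:3])[CH:4]=[CH:5][CH:9]=[CH:6]2)cc1`: Si3-C7 forms and Si3-C6 breaks.

As drawn, from left to right, this step is a [1,5]-sigmatropic shift of a silyl group around a cyclopentadiene ring.

What is the reactant? It holds a five-membered carbon ring, and going round that ring one meets C7, C4, C5, C9 and C6. Two double bonds lie in it, C7-C4 and C5-C9, and they are joined through the single bond C4-C5. C6 is the one saturated ring carbon. It bears the silyl group, through Si3, and one hydrogen, and its ring neighbours are C9 and C7.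

What sits on C7? This ring carbon carries no hydrogen. It bears a benzene ring, and an acetyl group stands para to that attachment. C4, C5 and C9 each bear one hydrogen, and Si3 bears three hydrogens.

What becomes of the ring bonds? C7-C4 drops to a single bond, and C5-C9 drops to a single bond as well. C4-C5 rises to a double bond, and C6-C9 rises to a double bond. The ring keeps its five atoms, and no ring bond breaks. No bond of the benzene ring or of the acetyl group stands among the changes.

What is new in the product? C7 is now the saturated ring carbon, and it bears both Si3 and the benzene ring with its acetyl group. C6 keeps its hydrogen and now carries no silyl group.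

The geometries come from B3LYP-D3(BJ)/def2-SVP; the barriers, electronic energies in the gas phase, count from the reactant at its lowest located minimum. This step's barrier reads 17.3 kcal/mol at B3LYP-D3(BJ)/def2-SVP and 14.5 kcal/mol at ωB97M-V/def2-TZVP, a move by -2.8 kcal/mol. The class's own record, 212 steps computed alike: a median move of -1.7 kcal/mol, eight of ten from -2.6 kcal/mol to -1.3 kcal/mol: this step lies under the lower end of that span. What to allow for on a next step of this class computed alike: 0.9 kcal/mol around the barrier at B3LYP-D3(BJ)/def2-SVP with the class's median added, as in eight of ten or more of these steps. Held against this step: the sum, 15.6 kcal/mol, lies 1.1 kcal/mol from the barrier at ωB97M-V/def2-TZVP, 14.5 kcal/mol: outside the allowance.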